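Could you walk me through `C[SiH:6](C)[C@H:5]1[CH:9]=[CH:4][CH:1]=[C:7]1C=O>>C[SiH:6](C)[C@@H:9]1[CH:5]=[C:7](C=O)[CH:1]=[CH:4]1`: which bonds change, and how high is the barrier?

Let's start with the drawing. C5 carries the dimethylsilyl group through Si6, and it also bears a hydrogen. C5 is the saturated carbon of the ring. Its ring neighbours are C9, which bears a hydrogen, and C7, which bears the formyl group. The ring as drawn has five members. Between C9 and C7 stand C4 and C1.

Comparing the two sides, Si6-C9 forms and Si6-C5 breaks. C5-C7 and C4-C1 each rise to a double bond, while C9-C4 and C1-C7 each drop to a single bond.

As drawn, from left to right, this step is a [1,5]-sigmatropic shift of a silyl group around a cyclopentadiene ring.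

From the structures alone, one would expect silicon to bridge C5 and C9 in one delocalized transition state. The forecaster reasoned that a long and readily loosened bond to silicon should make this walk easy. It thought that silicon could tolerate a partial positive charge while the ring took on anion character. The formyl group on C7 should ease that anion-like ring and trim the barrier a little, and it should also make the step mildly uphill. The forecaster concluded that the barrier would come from weighing the easy walk against these formyl effects. The forecaster inferred that neither bond would lead, that the transition state would sit centrally and that the path would run in one stage.

Now we can turn to the calculation. For the numbers here, the level is B3LYP-D3(BJ)/def2-SVP in the gas phase and the energies are given in electronic energy, unless something else is named; a barrier is counted from the minimum at the reactant end of the path. Also, by bond order is meant the Wiberg bond order in the IAO basis, by charge the IAO charge.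

Keep your eye on Si6-C9 and Si6-C5: at 2% of the stretch of the path in which the bonds change the electronic energy at B3LYP-D3(BJ)/def2-SVP in the gas phase is 6.0 kcal/mol above the minimum at the reactant end of the path, with Si6-C9 at 2.62 Å (bond order 0.07), Si6-C5 at 1.99 Å (0.70).

Where does the transition state lie? The transition state lies at 42% of the stretch of the path in which the bonds change. The blind forecast that the transition state would be central holds: judged by how far the bond changes have come, the transition state is central.

And do the two silicon bonds change together or one after the other? The forecast that the two bonds would change together along the path holds: along the path Si6-C5 and Si6-C9 change together. In detail, at the transition state, Si6-C5 and Si6-C9 are about equally far along. Si6-C5 reaches half of its change at 41% of the stretch of the path in which the bonds change, and Si6-C9 reaches half of its change at 43% of that stretch.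

How high is the transition state? The calculation finds a barrier in electronic energy above the minimum at the reactant end of the path at B3LYP-D3(BJ)/def2-SVP in the gas phase that comes to 15.1 kcal/mol. Beside it stands a barrier in electronic energy above the minimum at the reactant end of the path at ωB97M-V/def2-TZVP//B3LYP-D3(BJ)/def2-SVP in the gas phase that comes to 13.0 kcal/mol. On the height, the blind forecast of 14.0 kcal/mol for the barrier in electronic energy above the minimum at the reactant end of the path at B3LYP-D3(BJ)/def2-SVP in the gas phase was 1.1 kcal/mol too low, which counts as a hit.

The blind forecast that the path would run in one stage holds: the path has a single stage.

Return to Si6-C9 and Si6-C5 once more: at 97% of the stretch of the path in which the bonds change the electronic energy at B3LYP-D3(BJ)/def2-SVP in the gas phase is 6.9 kcal/mol above the minimum at the reactant end of the path, with Si6-C9 at 1.98 Å (bond order 0.69), Si6-C5 at 2.59 Å (0.08).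

The point at 97% of that stretch is not the path's end: its energy stands 2.8 kcal/mol above the minimum at the product end of the path. The step carries a 4.1 kcal/mol reaction energy in electronic energy between the minima at the two ends of the path at B3LYP-D3(BJ)/def2-SVP in the gas phase.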